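Look first at the groups on the reacting atoms in `C/[N+:3]([O-:8])=[CH:9]/c1ccccc1Cl`: N3 bears a methyl group and O8, and C9 bears a chlorophenyl ring with its chlorine ortho to C9. N3 carries the positive charge and O8 the negative one. In `C/[CH:5]=[CH:4]/C=O`, C5 bears a methyl group and C4 bears the formyl group. The drawn product is `C[N:3]1[O:8][C@@H:4](C=O)[C@H:5](C)[C@@H:9]1c1ccccc1Cl`, a five-membered ring of N3, O8, C4, C5 and C9. C9-C5 forms, O8-C4 forms, C9-N3 drops to a single bond and C5-C4 drops to a single bond.

The step drawn here, read from left to right, is a 1,3-dipolar cycloaddition of a nitrone to an alkene.

The forecaster reasoned that the barrier would be the cost of losing two pi bonds while the sigma bonds are only partly formed. It expected the electron-poor alkene to ease that barrier somewhat. The forecaster reasoned that trading two pi bonds for two sigma bonds would be strongly exothermic. It expected lost conjugation at the aryl ring and the aldehyde to take some of that back.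

Here the level is ωB97M-V/def2-TZVP//B3LYP-D3(BJ)/def2-SVP in the gas phase, energies are told in electronic energy and a barrier is measured from the separated molecules, save where something else is named. For this addition the calculation finds a 14.4 kcal/mol barrier at ωB97M-V/def2-TZVP//B3LYP-D3(BJ)/def2-SVP in the gas phase, in electronic energy, above the separated molecules. The blind forecast of 13.0 kcal/mol for the barrier in electronic energy above the separated molecules at ωB97M-V/def2-TZVP//B3LYP-D3(BJ)/def2-SVP in the gas phase came out 1.4 kcal/mol too low, which counts as a hit.

Now the kind of energy. Counting zero-point energy gives a 16.1 kcal/mol barrier at ωB97M-V/def2-TZVP//B3LYP-D3(BJ)/def2-SVP in the gas phase, in electronic energy with zero-point energy, above the separated molecules. Enthalpy gives a 15.4 kcal/mol barrier at ωB97M-V/def2-TZVP//B3LYP-D3(BJ)/def2-SVP in the gas phase, in enthalpy, above the separated molecules. In free energy the same saddle point comes out as a 29.8 kcal/mol barrier at ωB97M-V/def2-TZVP//B3LYP-D3(BJ)/def2-SVP in the gas phase, in free energy (harmonic, 1 atm), above the separated molecules. The barrier, counted from the separated molecules, rises by 15.4 kcal/mol when free energy (harmonic, 1 atm) takes the place of electronic energy at B3LYP-D3(BJ)/def2-SVP in the gas phase.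

The treatment of low modes after Grimme gives each vibration an entropy between that of a harmonic oscillator and that of a free rotor, closer to the rotor the softer the vibration, while zero-point energy and enthalpy stay harmonic. With that treatment the saddle point stands at a 30.5 kcal/mol barrier at ωB97M-V/def2-TZVP//B3LYP-D3(BJ)/def2-SVP in the gas phase, in free energy (low modes after Grimme, 1 atm), above the separated molecules. Changing the standard state gives a 27.9 kcal/mol barrier at ωB97M-V/def2-TZVP//B3LYP-D3(BJ)/def2-SVP in the gas phase, in free energy (harmonic, 1 M), above the separated molecules, and with the low-mode treatment a 28.6 kcal/mol barrier at ωB97M-V/def2-TZVP//B3LYP-D3(BJ)/def2-SVP in the gas phase, in free energy (low modes after Grimme, 1 M), above the separated molecules.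

Next comes the method, with the geometries left alone. Level after level on the same structures (the saddle point and the minima on both sides, from B3LYP-D3(BJ)/def2-SVP), the barrier in electronic energy above the separated molecules in the gas phase reads 8.0 kcal/mol at B3LYP-D3(BJ)/def2-SVP, 13.3 kcal/mol at M06-2X/6-311+G(d,p), 16.7 kcal/mol at ωB97X-D/def2-TZVP and 14.4 kcal/mol at ωB97M-V/def2-TZVP. From B3LYP-D3(BJ)/def2-SVP to M06-2X/6-311+G(d,p)//B3LYP-D3(BJ)/def2-SVP the barrier, counted from the separated molecules, rises by 5.3 kcal/mol; both barriers are in electronic energy in the gas phase. Likewise, from B3LYP-D3(BJ)/def2-SVP to ωB97X-D/def2-TZVP//B3LYP-D3(BJ)/def2-SVP the barrier, counted from the separated molecules, rises by 8.7 kcal/mol; both barriers are in electronic energy in the gas phase.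

The surrounding medium is the last thing to vary. The barrier, counted from the separated molecules, rises by 2.3 kcal/mol on the way from the gas phase into a conductor-like polarizable continuum model of toluene, at B3LYP-D3(BJ)/def2-SVP, in electronic energy, and the barrier, counted from the separated molecules, rises by 3.3 kcal/mol on the way from the gas phase into the SMD (solvation model based on density) continuum model of toluene, at B3LYP-D3(BJ)/def2-SVP, in electronic energy. The barrier, counted from the separated molecules, rises by 4.3 kcal/mol on the way from the gas phase into a conductor-like polarizable continuum model of acetonitrile, at B3LYP-D3(BJ)/def2-SVP, in electronic energy, and the barrier, counted from the separated molecules, rises by 4.5 kcal/mol on the way from the gas phase into the SMD (solvation model based on density) continuum model of acetonitrile, at B3LYP-D3(BJ)/def2-SVP, in electronic energy.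

Then there is where the step leads. The path ends with a reaction energy of -17.7 kcal/mol at ωB97M-V/def2-TZVP//B3LYP-D3(BJ)/def2-SVP in the gas phase, in electronic energy, between the minima at the two ends of the path. The geometry method gives a reaction energy of -7.4 kcal/mol at B3LYP-D3(BJ)/def2-SVP in the gas phase, in electronic energy, between the minima at the two ends of the path. The separate molecules show a reaction energy of -26.4 kcal/mol at ωB97M-V/def2-TZVP//B3LYP-D3(BJ)/def2-SVP in the gas phase, in electronic energy, between the separate, relaxed molecules of the two sides. The blind forecast of -30.0 kcal/mol for the reaction energy in electronic energy between the separate, relaxed molecules of the two sides at ωB97M-V/def2-TZVP//B3LYP-D3(BJ)/def2-SVP in the gas phase came out 3.6 kcal/mol too low.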